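Student: When someone quotes the barrier for this rearrangement, which number do they mean?

Tutor: Start with the molecule, `[CH2:6]=[CH:2][CH2:9][CH2:7][CH:4]=[CH2:8]`. It is a chain of six carbons with a vinyl group at each end and two methylene groups, C9 and C7, in the middle. Nothing but hydrogen sits on any of the reacting atoms. In the step C6-C8 forms between the two chain ends, and C9-C7 breaks in the middle. C2-C9 and C7-C4 each rise to a double bond, while C6-C2 and C4-C8 each drop to a single bond. The reacting atoms form a ring of six atoms at the transition state, in the chair shape. What comes out, `[CH2:6]([CH:2]=[CH2:9])[CH2:8][CH:4]=[CH2:7]`, is again a six-carbon chain with a vinyl group at each end.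

From the structures alone, the forecaster reasoned that product and reactant are one and the same molecule with the labels permuted, so neither side should be the more stable one. For the climb, the forecaster argued that no substituent could help either a pair of allyl fragments or a cyclohexane-like diyl. It reasoned that the cost would be the partial loss of two pi bonds and the bending of the chain into a ring, which it expected to be paid back in part by six electrons delocalised around the cycle. The forecaster thought that the number should sit at the upper end, since no zero-point or thermal correction would lower it.

Now a convention is needed: energies are given in electronic energy at ωB97M-V/def2-TZVP//B3LYP-D3(BJ)/def2-SVP in the gas phase, unless something else is named, and a barrier is counted from the reactant at its lowest located minimum. For the two sides of the equation, the blind forecast of 0.0 kcal/mol for the reaction energy in electronic energy between the separate, relaxed molecules of the two sides at ωB97M-V/def2-TZVP//B3LYP-D3(BJ)/def2-SVP in the gas phase was exactly right, which counts as a hit. The saddle point then stands as a 37.9 kcal/mol barrier in electronic energy above the reactant at its lowest located minimum at ωB97M-V/def2-TZVP//B3LYP-D3(BJ)/def2-SVP in the gas phase. On its height, the blind forecast of 33.0 kcal/mol for the barrier in electronic energy above the reactant at its lowest located minimum at ωB97M-V/def2-TZVP//B3LYP-D3(BJ)/def2-SVP in the gas phase was 4.9 kcal/mol too low.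

That is one kind of energy among several. With the vibrational ground level included, the same saddle point has a 37.3 kcal/mol barrier in electronic energy with zero-point energy above the reactant at its lowest located minimum at ωB97M-V/def2-TZVP//B3LYP-D3(BJ)/def2-SVP in the gas phase. Next in the series comes a 36.5 kcal/mol barrier in enthalpy above the reactant at its lowest located minimum at ωB97M-V/def2-TZVP//B3LYP-D3(BJ)/def2-SVP in the gas phase. The harmonic treatment leads to a 39.3 kcal/mol barrier in free energy (harmonic, 1 atm) above the reactant at its lowest located minimum at ωB97M-V/def2-TZVP//B3LYP-D3(BJ)/def2-SVP in the gas phase. The treatment after Grimme lets the entropy of each vibration lie between that of a harmonic oscillator and that of a free rotor, closer to the rotor the softer the vibration, while zero-point energy and enthalpy stay harmonic. With it the calculation finds a 38.9 kcal/mol barrier in free energy (low modes after Grimme, 1 atm) above the reactant at its lowest located minimum at ωB97M-V/def2-TZVP//B3LYP-D3(BJ)/def2-SVP in the gas phase.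

The level of theory is a further choice: keeping the structures of the saddle point and of the minima on both sides as B3LYP-D3(BJ)/def2-SVP gave them, the barrier in electronic energy above the reactant at its lowest located minimum in the gas phase is 32.6 kcal/mol at B3LYP-D3(BJ)/def2-SVP, 31.8 kcal/mol at B3LYP-D3(BJ)/6-31G(d), 35.3 kcal/mol at M06-2X/6-311+G(d,p), 36.0 kcal/mol at M06-2X/def2-SVP and 37.9 kcal/mol at ωB97M-V/def2-TZVP. One of these changes, taken alone, reads as follows: set against B3LYP-D3(BJ)/def2-SVP, M06-2X/def2-SVP//B3LYP-D3(BJ)/def2-SVP raises the barrier, counted from the reactant at its lowest located minimum, by 3.4 kcal/mol, both in electronic energy in the gas phase.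

Finally the standard state, where the other convention yields a 39.3 kcal/mol barrier in free energy (harmonic, 1 M) above the reactant at its lowest located minimum at ωB97M-V/def2-TZVP//B3LYP-D3(BJ)/def2-SVP in the gas phase.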